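`[BH3-:6][NH3+:4].N#Cc1ccc([C:8](C(F)(F)F)=[O:2])cc1>>[BH2:6][NH2:4].N#Cc1ccc([C@H:8](C(F)(F)F)[OH:2])cc1`

`[BH3-:6][NH3+:4].COc1cccc([C:8](C(F)(F)F)=[O:2])c1>>[BH2:6][NH2:4].COc1cccc([C@@H:8](C(F)(F)F)[OH:2])c1`

The pair shown is made of two reactions of a single class: from left to right as drawn, a transfer of two hydrogens from an amine borane to a carbonyl group each time.

The single change between the two structures is the aryl group on C8: a 4-cyanophenyl ring in the 4-cyanophenyl member, a 3-methoxyphenyl ring in the 3-methoxyphenyl member. On the left-hand side of each reaction stand two molecules: an amine borane with formal charges on B6 and N4, and a trifluoromethyl ketone whose carbonyl carbon C8 is doubly bonded to O2. On the right-hand side stand two molecules again: a boron-nitrogen compound with two hydrogens on each of B6 and N4 and no formal charges, and an alcohol with the former H6 on C8 and the former H4 on O2. The bond changes are the same for both members. H4-O2 and H6-C8 are the two new bonds of the right-hand side. H4-N4 and B6-H6 are lost from the left-hand side, and C8-O2 drops to a single bond. On the right-hand side C8 is drawn as a stereocentre with four different groups. The changed aryl ring is bonded directly to C8 on both sides, an atom whose bonds change. Its substituent sits further off: the cyano group stands para to the ring carbon bonded to C8, three ring bonds away, and the methoxy group stands meta to that carbon, two ring bonds away.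

Which member has the lower, that is the more negative, reaction energy is said only for differences above 1.0 kcal/mol; structures are not part of the comparison: reactants and products are the gas-phase ones in both media; the reaction energies compared are electronic ones, from the single level B3LYP-D3(BJ)/def2-SVP; a reaction energy is, for both members, the difference between the separate, relaxed molecules of the two sides, left-hand side subtracted from right-hand side. In the gas phase, -25.3 kcal/mol is computed as the reaction energy of the 4-cyanophenyl member, -23.2 kcal/mol as that of the 3-methoxyphenyl member: the 4-cyanophenyl member is lower in reaction energy by 2.1 kcal/mol. In a conductor-like polarizable continuum model of toluene the reaction energy of the 4-cyanophenyl member is -20.3 kcal/mol and that of the 3-methoxyphenyl member -18.1 kcal/mol; the two differ by 2.2 kcal/mol, with the 4-cyanophenyl member the lower. The difference, the 3-methoxyphenyl member's reaction energy less the 4-cyanophenyl member's, is itself a reaction energy: that of a formal exchange, the 3-methoxyphenyl member's reaction run forwards and the 4-cyanophenyl member's run backwards. The 4-cyanophenyl member's reaction energy shifts by +5.0 kcal/mol between the gas phase and the conductor-like model of toluene; the 3-methoxyphenyl member's shifts by +5.1 kcal/mol; the difference was +2.1 kcal/mol and becomes +2.2 kcal/mol: a change of 0.1 kcal/mol. For this class the count runs over 271 pairs, which draw on 249 reactions: 0.4 kcal/mol is the median size of a difference's change, 5.8 kcal/mol that of a reaction energy's shift; in eight pairs out of ten the change is 0.7 kcal/mol or less; ranking is possible in the gas phase for 198 pairs: in the conductor-like model of toluene the ranking comes out the same in 190, opposite in none, too close to call in 8; that count includes this pair. Looking ahead to the next pair of this class, the difference in the gas phase is kept as the estimate in the conductor-like model of toluene, with 0.7 kcal/mol either way covering eight cases out of ten; in 190 of the 198 ranked pairs the lower member stays the same; for a single reaction energy the median shift is 5.8 kcal/mol, two times the difference's 0.4 kcal/mol or more; the 0.7 kcal/mol reflects how the differences scatter, not how accurate the continuum model is. This pair's own difference changes by 0.1 kcal/mol between the two settings, within the rule's 0.7 kcal/mol; in the gas phase as in the conductor-like model of toluene, the lower reaction energy belongs to the 4-cyanophenyl member.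

How often such an estimate holds was counted on some computed cases of the class; for further cases it may hold less often.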